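The forecaster thought, on seeing the two molecules side by side, of an ether being added across a carbon-carbon double bond in a single four-centre event. Let us follow that thought, and then see what became of it.

Look at the structures yourself. Partner A is `C[O:9][CH3:6]`, which bears C6 and O9, and partner B is `[CH2:5]=[CH:4]N`, which bears C4 and C5. What has to happen on the way to the product `[CH3:6][CH2:5][CH:4](N)[O:9]C`? Read it off the drawing. C6-O9 breaks. C6-C5 forms. O9-C4 forms. The amino group stays on C4 throughout, and the second methyl group stays on O9. The four reacting atoms C6, O9, C4 and C5 make up a ring of four atoms at the transition state.

How did the reasoning go from there? The forecaster reasoned that the orbital overlap in such a four-centre ring would be poor. It reasoned that the methyl carbon would have to be attacked from the side while giving up its oxygen. A thermal addition of this kind should therefore be costly. The forecaster argued that the amino group on C4 would push electron density toward C5, so that C5 should act as the attacking carbon at C6. It thought that C4 would then become poor in electrons, so that the departing oxygen should be drawn to it. The forecaster concluded that this push and pull should take something off the barrier of a nonpolar four-centre addition, and it thought that the missing solvent would keep the barrier from shrinking much. For the geometry, the forecaster pictured the methyl carbon held between O9 and C5 with both partial bonds stretched. It expected the closure of oxygen onto C4 to come behind the methyl transfer, so that this contact should be the more stretched of the two new ones. Finally, the forecaster judged that the energy released and the distortion required would pull in opposite directions, and it guessed a transition state midway between complex and product.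

Now to the optimised saddle point. Where does the migrating methyl carbon sit relative to its new neighbour? The geometry has C6-C5 measuring 2.21 Å at the transition state, and in the finished molecule you find C6-C5 measuring 1.53 Å at the product end of the path. On this distance, the blind forecast of 2.15 Å for C6-C5 at the transition state came out 0.06 Å too short, which counts as a hit.

And the oxygen? The same structure shows O9-C4 measuring 2.12 Å, against O9-C4 measuring 1.45 Å at the product end of the path. The blind forecast of 2.30 Å for O9-C4 at the transition state came out 0.18 Å too long.

The old bond of the ether deserves a look too. The path starts with C6-O9 measuring 1.41 Å at the reactant end of the path and reaches C6-O9 measuring 2.00 Å at the transition state.

How much of each bond is there at this point? Lengths alone do not tell you, and we need a convention for what follows: the bond orders are of Wiberg's kind, in the IAO basis and the charges are IAO charges, at B3LYP-D3(BJ)/def2-SVP. With that in hand, C6-C5 has covered 44% of the way to its product bond order at the transition state, and O9-C4 has covered 29% of the way to its product bond order. For the bond being given up, C6-O9 has covered 53% of the way to its product bond order. The double bond of partner B takes part as well, with a bond order of 1.38 for C4-C5. Averaging gives you one figure to remember: on average the three forming and breaking bonds stand at 42% of their change in bond order. As to where that places the saddle point on the path, the blind forecast that the transition state would be central holds: this is a central transition state.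

Does charge move between the two molecules? According to the population analysis, partner B has given up 0.24 e of charge at the transition state.

That leaves the energies. A word on bookkeeping beforehand: barriers are counted from the complex of the two partners; unless something else is named they are given in electronic energy, in the gas phase, at M06-2X/def2-TZVP//B3LYP-D3(BJ)/def2-SVP. Between its two ends, the path has a reaction energy in electronic energy between the minima at the two ends of the path at M06-2X/def2-TZVP//B3LYP-D3(BJ)/def2-SVP in the gas phase that comes to -20.3 kcal/mol. How high is the climb to the four-membered ring? The calculation gives a barrier of 90.5 kcal/mol in electronic energy above the complex of the two partners at M06-2X/def2-TZVP//B3LYP-D3(BJ)/def2-SVP in the gas phase. Write the next line down in your notes: the blind forecast of 48.0 kcal/mol for the barrier in electronic energy above the complex of the two partners at M06-2X/def2-TZVP//B3LYP-D3(BJ)/def2-SVP in the gas phase came out 42.5 kcal/mol too low.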